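`[N-:2]=[N+:6]=[O:3].C/[CH:5]=[CH:8]/CC#N>>C[C@@H:5]1[O:3][N:6]=[N:2][C@H:8]1CC#N`

`[N-:2]=[N+:6]=[O:3].COC(OC)/[CH:8]=[CH:5]/C>>COC(OC)[C@@H:8]1[N:2]=[N:6][O:3][C@H:5]1C`

The two reactions shown share their class: either one, taken from left to right as drawn, is a 1,3-dipolar cycloaddition of nitrous oxide to an alkene.

Only one thing differs between the two: the group on C8, a cyanomethyl group in the cyanomethyl member and a dimethoxymethyl group in the dimethoxymethyl member. The cyanomethyl group is a methylene carrying a cyano group, joined to C8 through the methylene carbon. The dimethoxymethyl group is one carbon carrying two methoxy groups, joined to C8 through that carbon. Left-hand side of each reaction: two separate molecules, nitrous oxide with its chain of N2, N6 and O3, and the alkene with its double bond C5-C8. N2 bears a formal negative charge, N6 a formal positive one. Right-hand side of each: one molecule, a five-membered ring running O3, N6, N2, C8, C5 and back to O3, with no formal charges. Two bonds are new there: O3-C5 and N2-C8. No bond between labelled atoms is gone altogether; C5-C8 drops to a single bond, and O3-N6 drops to a single bond. Now the changed group's place. On the left it stands directly on C8, an alkene carbon. On the right it stands directly on C8 as well, now a ring carbon joined to N2 and C5.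

The reaction energies compared come from the single level B3LYP-D3(BJ)/def2-SVP, for the gas phase; structures are not part of the comparison: reactants and products are those of B3LYP-D3(BJ)/def2-SVP, and so are the harmonic frequencies; both reaction energies are defined alike: the difference between the separate, relaxed molecules of the two sides, with the left-hand side subtracted; lower means more negative or less positive, and a lower member is named only where the two differ by more than 1.0 kcal/mol; a molecule's zero-point-corrected energy takes in, beside the electronic energy, the energy that its harmonic vibrations keep at absolute zero. The cyanomethyl member has a reaction energy of -8.0 kcal/mol in electronic energy, the dimethoxymethyl member one of -10.6 kcal/mol; the difference comes to 2.6 kcal/mol, and the lower value belongs to the dimethoxymethyl member. Taken in the zero-point-corrected energy, the reaction energy is -4.7 kcal/mol in the cyanomethyl member's case and -7.3 kcal/mol in the dimethoxymethyl member's; the two differ by 2.6 kcal/mol, with the dimethoxymethyl member the lower. The dimethoxymethyl member's reaction energy less the cyanomethyl member's equals the energy of an exchange on paper, in which the dimethoxymethyl member's reaction runs forwards and the cyanomethyl member's backwards. The shifts from electronic energy to the zero-point-corrected energy are +3.3 kcal/mol (the cyanomethyl member) and +3.3 kcal/mol (the dimethoxymethyl member); the difference is -2.6 kcal/mol both times: unchanged to the tenth. The count for this class covers 242 pairs built from 211 reactions: the median shift of a reaction energy is 3.2 kcal/mol in size, the median change of a difference 0.2 kcal/mol; eight in ten differences change by 0.3 kcal/mol or less; ranking is possible in electronic energy for 177 pairs: in the zero-point-corrected energy the ranking comes out the same in 172, opposite in none, too close to call in 5; the pairs counted for the class include this pair. For one more pair from the class, no correction is applied: the difference in electronic energy is taken over in the zero-point-corrected energy, and eight times out of ten that misses by 0.3 kcal/mol or less; of the 177 ranked pairs the ranking survives in 172; a difference changes by 0.2 kcal/mol in the median, a reaction energy on its own shifts by 3.2 kcal/mol: at least twice as much; what is measured is the change of the kind of energy, not the error of the harmonic treatment. The rule holds exactly here: the difference is the same to the tenth at both settings; and the dimethoxymethyl member keeps the lower reaction energy from electronic energy to the zero-point-corrected energy.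

How often such an estimate holds was counted on some computed cases of the class; for further cases it may hold less often.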